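`CO[C:1](=[CH2:5])[C:2](OC)=[CH2:9].CC[CH:7]=[S:3]`

The ring of atoms in which the bonds change runs through C5, C1, C2, C9, S3 and C7, six atoms in all, and it stands in the reaction as drawn: `CO[C:1](=[CH2:5])[C:2](OC)=[CH2:9].CC[CH:7]=[S:3]>>CC[C@H:7]1[CH2:5][C:1](OC)=[C:2](OC)[CH2:9][S:3]1`

As drawn, from left to right, this step is a hetero-Diels-Alder reaction of a diene with a thiocarbonyl compound.

What stands on the left? The diene `[CH2:5]=[C:1](OC)[C:2](=[CH2:9])OC` is a chain of four carbon atoms in the order C5, C1, C2, C9, with one double bond at C5-C1 and another at C2-C9. The thiocarbonyl compound `CC[CH:7]=[S:3]` has its double bond between C7 and S3.

What stands on the right? There is one molecule, `CC[C@H:7]1[CH2:5][C:1](OC)=[C:2](OC)[CH2:9][S:3]1`, a six-membered ring with S3 as its one heteroatom.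

Which bonds are new? Two bonds form: C5-C7 joins one methylene end of the diene to the thiocarbonyl carbon, and C9-S3 joins the other methylene end to the sulfur.

What becomes of the drawn double bonds? C5-C1, C2-C9 and C7-S3 each drop to a single bond, and C1-C2 rises to a double bond. No pair of atoms bonded on the left stands unbonded on the right.

What sits at the reacting atoms? C1 and C2 each carry a methoxy group, and C5 and C9 carry hydrogen alone. C7 carries the ethyl group and one hydrogen. On the right, C7 is a stereocentre, drawn with one configuration.

The two reaction energies told here are taken between the separate, relaxed molecules of the two sides, as the product side's energy less the reactant side's; throughout this class two molecules become one; a single level serves throughout, B3LYP-D3(BJ)/def2-SVP in the gas phase, for geometries and harmonic frequencies too.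

This step has an electronic reaction energy of -32.0 kcal/mol; with zero-point energy it stands at -28.1 kcal/mol: a correction of +3.9 kcal/mol.

The correction is a change in zero-point energy, the energy that every vibration keeps even at absolute zero: where two molecules join, part of their translation and rotation turns into new vibrations, which add to the product side's zero-point energy.

Over 30,156 computed steps of every class in which two molecules become one (up to 28 non-hydrogen atoms), the middle one of the corrections is +4.5 kcal/mol; four in five stay between +3.4 kcal/mol and +5.6 kcal/mol; without a class to go by, the rule by the count of molecules gives the estimate: the electronic reaction energy plus 4.5 kcal/mol, with a margin of 1.1 kcal/mol. That margin comes from the classes counted, most of them cycloadditions, and holds less often outside them.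

In this one class 160 steps are counted: median correction +3.9 kcal/mol, four fifths of them between +3.1 kcal/mol and +4.7 kcal/mol; the step told here stands inside that range.

The class's own rule puts the reaction energy with zero-point energy of a further step of the class at its electronic reaction energy plus 3.9 kcal/mol, margin 0.8 kcal/mol, and at least four in five of the counted corrections lie that near the median; a margin here is on the correction alone, not on the reaction energy's own accuracy.

Here the rule by the count of molecules yields -27.5 kcal/mol and the calculation -28.1 kcal/mol: a gap of 0.6 kcal/mol, inside that rule's margin of 1.1 kcal/mol.

The class's rule on this step: -32.0 kcal/mol plus 3.9 kcal/mol gives -28.1 kcal/mol, which is the computed value to the tenth; of the two the class's rule lands nearer.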